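The 2-fluorophenyl member: `O=[C:8]([N:7]=[N+:6]=[N-:9])[C:2]1(c2ccccc2F)CC1>>[N:9]#[N:6].O=[C:8]=[N:7][C:2]1(c2ccccc2F)CC1`

The methoxymethyl member: `COC[C:2]1([C:8](=O)[N:7]=[N+:6]=[N-:9])CC1>>COC[C:2]1([N:7]=[C:8]=O)CC1.[N:6]#[N:9]`

As drawn, from left to right, either reaction is a Curtius rearrangement.

One thing differs between the two structures: the group on C2. In the 2-fluorophenyl member, C2 carries a benzene ring through one ring carbon, and fluorine stands on the ring carbon next to that attachment point. In the methoxymethyl member, C2 carries a methylene that leads to an ether oxygen and then a methyl end.

The rest is shared. Each molecule is an acyl azide. C2 belongs to a three-membered ring with two methylene carbons, and its remaining bond goes to the carbonyl carbon C8. C8 is bonded to N7, and the azide chain runs from N7 through N6 to the terminal N9.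

The bond changes are the same in both members. C2-C8 breaks and C2-N7 forms. N7-N6 breaks, which cuts N6 and N9 off as dinitrogen, and N6-N9 rises to a triple bond. C8-N7 rises to a double bond.

The varied group sits directly on C2, an atom that loses one bond and gains another in this reaction. It is bonded to neither C8 nor N7 in the reactant.

Two products come out of each reaction: dinitrogen and an isocyanate. In the isocyanate, C2 still holds its varied group and its three-membered ring, and N7 links it to C8, which keeps its oxygen.

For either member a barrier is the height above the reactant at its lowest located minimum; all barriers here come from one level, B3LYP-D3(BJ)/def2-SVP, in the gas phase; the geometries come from B3LYP-D3(BJ)/def2-SVP for both kinds of energy, the harmonic frequencies from the same level; a gap is called only where it is larger than 1.0 kcal/mol; the zero-point-corrected energy is the electronic energy plus the zero-point energy of the harmonic vibrations. The 2-fluorophenyl member comes to a barrier of 39.3 kcal/mol in electronic energy, the methoxymethyl member to one of 41.2 kcal/mol: the 2-fluorophenyl member has the lower barrier, by 1.9 kcal/mol. The barriers in the zero-point-corrected energy are 36.2 kcal/mol for the 2-fluorophenyl member and 38.3 kcal/mol for the methoxymethyl member: the 2-fluorophenyl member has the lower barrier, by 2.1 kcal/mol. Between electronic energy and the zero-point-corrected energy the two barriers move by -3.1 kcal/mol (the 2-fluorophenyl member) and -2.9 kcal/mol (the methoxymethyl member); the methoxymethyl member's barrier less the 2-fluorophenyl member's makes a gap of +1.9 kcal/mol before the change and of +2.1 kcal/mol after, a move of 0.2 kcal/mol. Among 297 counted pairs that 203 reactions of the class form, barriers move by 3.0 kcal/mol in the median, gaps by 0.1 kcal/mol, each taken without its sign; in eight of ten pairs the gap moves by 0.2 kcal/mol at most; of the 146 pairs whose gap is called in electronic energy, the order in the zero-point-corrected energy is the same in 141, the reverse in none and too close to call in 5; this pair is one of those counted. Where a further pair of the class comes in, the gap in the zero-point-corrected energy is estimated as the gap in electronic energy, plus or minus 0.2 kcal/mol in eight cases of ten; a single barrier is another matter: its median move, 3.0 kcal/mol, is at least twice the gap's, 0.1 kcal/mol; none of these numbers says how accurate the harmonic treatment is. Worked on this pair: a move of 0.2 kcal/mol, within the allowance of 0.2 kcal/mol; and the order stands: the lower barrier is the 2-fluorophenyl member's in electronic energy and in the zero-point-corrected energy.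

How often such an estimate holds was counted on some computed cases of the class; for further cases it may hold less often.

Outside that comparison, on the same geometries, the more reliable ωB97M-V/def2-TZVP gives electronic barriers of 31.7 kcal/mol for the 2-fluorophenyl member and 32.3 kcal/mol for the methoxymethyl member. By those values the two barriers are too close to rank. With zero-point energy, by the same corrections as above, they become 28.6 kcal/mol for the 2-fluorophenyl member and 29.4 kcal/mol for the methoxymethyl member, so there the two barriers are too close to rank.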